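Notes on one change, structures first. The diazo partner `CC[C:9](C)=[N+:7]=[N-:6]` carries a methyl and an ethyl group on C9. The alkyne `C[C:5]#[C:1]CC#N` has a methyl group on C5 and a cyanomethyl group on C1. The alkyne `C[C:5]#[C:1]C(F)F` keeps the methyl group on C5 and has a difluoromethyl group on C1. Drawn in full, the first case is `CC[C:9](C)=[N+:7]=[N-:6].C[C:5]#[C:1]CC#N>>CC[C@@:9]1(C)[N:7]=[N:6][C:5](C)=[C:1]1CC#N`. Bonds C9-C1 and N6-C5 form, and a five-membered ring closes. The one group that varies sits on C1, an atom that gains a bond.

The forecaster reasoned that a dipole with two alkyl groups would give electrons to the empty orbital of the alkyne. It expected any pull on the triple bond to lower the barrier. The forecaster reasoned that two fluorines on the carbon bonded to C1 would pull harder than a cyano group, which it mistakenly placed one atom further out, though that group also sits on the carbon bonded to C1. It concluded that the difluoromethyl member should have the lower barrier. The forecaster also guessed the size of the gap, and it reasoned that a pull without conjugation would keep that gap limited.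

Here the level is ωB97M-V/def2-TZVP//B3LYP-D3(BJ)/def2-SVP in the gas phase, energies are told in electronic energy and a barrier is measured from the complex of the two partners, save where something else is named. On the order of the two members, the blind forecast that the difluoromethyl member would have the lower barrier holds: the barrier in electronic energy above the complex of the two partners at ωB97M-V/def2-TZVP//B3LYP-D3(BJ)/def2-SVP in the gas phase for the difluoromethyl member, 15.1 kcal/mol, is lower than that for the cyanomethyl member, 16.8 kcal/mol. The blind forecast of 1.3 kcal/mol for the gap by which the difluoromethyl member would lie below the other, both barriers taken in electronic energy above the complex of the two partners at ωB97M-V/def2-TZVP//B3LYP-D3(BJ)/def2-SVP in the gas phase, came out 0.4 kcal/mol too small, which counts as a hit. Going from the cyanomethyl group to the difluoromethyl group on C1, the barrier in electronic energy above the complex of the two partners at ωB97M-V/def2-TZVP//B3LYP-D3(BJ)/def2-SVP in the gas phase of the difluoromethyl member lies 1.7 kcal/mol below that of the cyanomethyl member.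

Now the saddle points. Each member's reacting atoms form a ring of five atoms at its transition state. By bond order is meant the Wiberg bond order in the IAO basis, by charge the IAO charge, at B3LYP-D3(BJ)/def2-SVP. Along the path, the transition state is early in both members. For the forming bonds C9-C1 and N6-C5, the two members are about the same in the mean share of their change in bond order that the two forming bonds have made, the charge on C9, the charge on N6 and the synchronicity, all at the transition state.

Next, the two alkyne carbons. On C1, which carries the changed group, the charge on C1 at the transition state of the cyanomethyl member, -0.12 e, is more positive than that at the transition state of the difluoromethyl member, -0.17 e. At its partner in the old triple bond, the charge on C5 at the transition state of the difluoromethyl member, -0.01 e, is more positive than that at the transition state of the cyanomethyl member, -0.04 e.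

The step ends in the rings `CC[C@@]1(C)N=NC(C)=C1CC#N` and `CC[C@]1(C)N=NC(C)=C1C(F)F`. The reaction energy in electronic energy between the minima at the two ends of the path at ωB97M-V/def2-TZVP//B3LYP-D3(BJ)/def2-SVP in the gas phase for the cyanomethyl member, -56.4 kcal/mol, and that for the difluoromethyl member, -56.5 kcal/mol, are about the same.

For a second look at the barriers, the cyanomethyl member has a 15.3 kcal/mol barrier in electronic energy above the complex of the two partners at B3LYP-D3(BJ)/def2-SVP in the gas phase for the cyanomethyl member. The difluoromethyl member has a 13.8 kcal/mol barrier in electronic energy above the complex of the two partners at B3LYP-D3(BJ)/def2-SVP in the gas phase for the difluoromethyl member.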